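I begin with what the forecaster could see. It saw the structures, the bonds that change, the level, the medium and the question. It saw no number of the calculation. I put the step in front of me as drawn: `C[Si](C)(C)C[C:4](=[CH2:1])[CH2:9][O:2][C:3](C)=[S:8]>>C[Si](C)(C)C[C:4]([CH2:1][S:8][C:3](C)=[O:2])=[CH2:9]`. As drawn, from left to right, this step is a concerted [3,3] rearrangement of an O-allylic thiono compound to the S-allylic thiolo compound.

I read the left side atom by atom. O2 joins C3 to C9. C3 carries a methyl group and a double bond to S8. C9 is a methylene group bonded to C4. C4 carries the trimethylsilylmethyl group and a double bond to the methylene end C1. The reacting atoms form a ring of six atoms: O2, C3, S8, C1, C4 and C9. S8-C1 forms and O2-C9 breaks. C3-O2 rises to a double bond and C9-C4 rises to a double bond. S8-C3 drops to a single bond and C4-C1 drops to a single bond.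

Now I follow the forecaster. The forecaster reasoned that a carbon-oxygen double bond with a carbon-sulfur single bond should be much more favourable than a carbon-sulfur double bond with a carbon-oxygen single bond. It concluded that the step would clearly release energy. The forecaster thought the trimethylsilylmethyl group on C4 would release electrons through its carbon-silicon bond. It expected that group to stabilise positive character at C4 and to help the carbon-oxygen bond ionise in part, but it mistook the site of the charge, which such ionisation puts on the allyl ends C1 and C9, not on the middle carbon C4. On the forecaster's premise, the barrier should come down from that of the same compound without the group. The forecaster judged sulfur a soft nucleophile that bonds weakly to a terminal alkene carbon, so the new bond should still cost energy.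

On the lengths the forecaster reasoned that the bond to the harder oxygen should stretch moderately. It expected the forming bond to sulfur to stay extended, since sulfur bonds are long and the forming interaction should be weak. It concluded that the driving force and the silyl group would make the transition state early. The carbon-sulfur bond would then stay distant from its final length.

I stop there and turn to the calculation. I take the breaking bond first. The path opens with O2-C9 at 1.44 Å at the reactant end of the path. The saddle point shows O2-C9 at 1.91 Å at the transition state. The forecast of 2.05 Å for O2-C9 was 0.14 Å too long, which counts as a hit.

Now the forming bond. The path closes with S8-C1 at 1.84 Å at the product end of the path. Back at the saddle point I find S8-C1 at 2.64 Å at the transition state. The forecast of 2.55 Å for S8-C1 was 0.09 Å too short, which counts as a hit.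

The lengths are done. Bond orders are Wiberg bond orders in the IAO basis and charges are IAO charges, at B3LYP-D3(BJ)/def2-SVP. The two bonds that form and break come with a bond order of 0.27 for S8-C1 at the transition state and a bond order of 0.42 for O2-C9. Around C3 the calculation has a bond order of 1.40 for C3-O2 and a bond order of 1.45 for S8-C3. Around C4 it has a bond order of 1.31 for C9-C4 and a bond order of 1.55 for C4-C1.

How far does that put each bond? For the forming bond, S8-C1 has covered 27% of the way to its product bond order. For the breaking one, O2-C9 has covered 53% of the way to its product bond order. Taking the pair, on average the two forming and breaking bonds stand at 40% of their change in bond order. The blind forecast that the transition state would be early does not hold: the saddle point is central. The path has a single stage, and along the path S8-C1 lags behind O2-C9.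

Energies come last. For them, energies are given in electronic energy with zero-point energy at ωB97M-V/def2-TZVP//B3LYP-D3(BJ)/def2-SVP in the gas phase, unless something else is named, and a barrier is counted from the reactant at its lowest located minimum. I set the two sides against each other and get a -14.6 kcal/mol reaction energy in electronic energy with zero-point energy between the separate, relaxed molecules of the two sides at ωB97M-V/def2-TZVP//B3LYP-D3(BJ)/def2-SVP in the gas phase.

Does a continuum medium move the barrier? I look at acetonitrile. Going from the gas phase to a conductor-like polarizable continuum model of acetonitrile at B3LYP-D3(BJ)/def2-SVP, in electronic energy, lowers the barrier, counted from the reactant at its lowest located minimum, by 1.5 kcal/mol. Going from the gas phase to the SMD (solvation model based on density) continuum model of acetonitrile at B3LYP-D3(BJ)/def2-SVP, in electronic energy, moves the barrier, counted from the reactant at its lowest located minimum, by 0.8 kcal/mol, which counts as about the same. I look at toluene. Going from the gas phase to a conductor-like polarizable continuum model of toluene at B3LYP-D3(BJ)/def2-SVP, in electronic energy, moves the barrier, counted from the reactant at its lowest located minimum, by 0.7 kcal/mol, which counts as about the same. Going from the gas phase to the SMD (solvation model based on density) continuum model of toluene at B3LYP-D3(BJ)/def2-SVP, in electronic energy, moves the barrier, counted from the reactant at its lowest located minimum, by 0.2 kcal/mol, which counts as about the same.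

Now the height itself. On the geometries optimised at B3LYP-D3(BJ)/def2-SVP, the saddle point's and those of the minima on both sides, the barrier in electronic energy with zero-point energy above the reactant at its lowest located minimum in the gas phase comes to 26.9 kcal/mol at B3LYP-D3(BJ)/def2-SVP, 26.7 kcal/mol at B3LYP-D3(BJ)/def2-TZVP, 31.0 kcal/mol at PBE0-D3(BJ)/def2-TZVP, 34.5 kcal/mol at ωB97X-D/def2-TZVP and 33.9 kcal/mol at ωB97M-V/def2-TZVP. The blind forecast of 26.0 kcal/mol for the barrier in electronic energy with zero-point energy above the reactant at its lowest located minimum at ωB97M-V/def2-TZVP//B3LYP-D3(BJ)/def2-SVP in the gas phase was 7.9 kcal/mol too low.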